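The forecaster reasoned from the drawn structures alone. They are `C[N-:6]/[O+]=[CH:9]\[CH2:5][NH2:2]>>C[N:6](O[CH:9]=[CH2:5])[NH2:2]`. In the reactant, N6 bears a methyl group and a formal negative charge, and the oxygen beside it carries a formal positive charge and a double bond to C9. C5 links C9 to the amino nitrogen N2. In the product, N2 stands on N6, the oxygen has two single bonds, and C9 and C5 share a double bond. The N6-N2 bond forms, the N2-C5 bond breaks and C9-C5 rises to a double bond.

The forecaster thought at once of an intramolecular substitution at nitrogen. The forecaster reasoned that N6 would act as the nucleophile and that N2 would be the electrophilic centre. It reasoned that C5 would be the leaving group, and that the pull of the oxonium pi bond would make its departure possible. A charge-separated reactant going over to an uncharged product should give a large driving force. The forecaster inferred that this should pull the saddle point toward the reactant side. The forecaster argued that the strong carbon-nitrogen bond being broken should limit that pull, and it argued that the weak nitrogen-nitrogen bond being made should limit it too. The forecaster concluded that the transition state would be central. It expected N2-C5 to be stretched there, and it expected N6-N2 to be still long. For the barrier, the forecaster judged the amide nitrogen a good nucleophile, and it expected the oxonium pull to relieve the carbanion character of the leaving carbon. The forecaster thought substitution at an amino nitrogen intrinsically costly, and it set these considerations against each other to reach a figure.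

For the energies, what follows is electronic energy at ωB97M-V/def2-TZVP on geometries from B3LYP-D3(BJ)/def2-SVP in the gas phase wherever nothing else is named, with each barrier counted from the minimum at the reactant end of the path. The calculation gives a 41.8 kcal/mol barrier in electronic energy above the minimum at the reactant end of the path at ωB97M-V/def2-TZVP//B3LYP-D3(BJ)/def2-SVP in the gas phase. The blind forecast of 22.0 kcal/mol for the barrier in electronic energy above the minimum at the reactant end of the path at ωB97M-V/def2-TZVP//B3LYP-D3(BJ)/def2-SVP in the gas phase was 19.8 kcal/mol too low. For the step as a whole, the computed value is a -25.8 kcal/mol reaction energy in electronic energy between the minima at the two ends of the path at ωB97M-V/def2-TZVP//B3LYP-D3(BJ)/def2-SVP in the gas phase.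

How long are the two changing bonds at the saddle point? The optimised structure has N6-N2 at 1.68 Å at the transition state. The forecast of 2.05 Å for N6-N2 was 0.37 Å too long. The finished bond stands at N6-N2 at 1.37 Å at the product end of the path. On the breaking side, the computed path has N2-C5 at 1.46 Å at the reactant end of the path and N2-C5 at 1.54 Å at the transition state. The forecast of 1.90 Å for N2-C5 was 0.36 Å too long.

What do the electrons do over the same stretch of the path? Here the bond orders are of Wiberg's kind, in the IAO basis and the charges are IAO charges, at B3LYP-D3(BJ)/def2-SVP. The nitrogen bearing the methyl group has N6 with a charge of -0.25 e at the reactant end of the path and N6 with a charge of -0.01 e at the transition state. The amino nitrogen has N2 with a charge of -0.53 e at the reactant end of the path and N2 with a charge of -0.24 e at the transition state. The methylene carbon has C5 with a charge of -0.16 e at the reactant end of the path and C5 with a charge of -0.15 e at the transition state.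

At the saddle point the calculation finds N6-N2 with a bond order of 0.70, N2-C5 with a bond order of 0.85 and C9-C5 with a bond order of 1.14. The structure has a single imaginary frequency of 559i cm-1. Of the stretching of the two forming and breaking bonds in the imaginary mode, N6-N2 makes up 84%. In the motion along the path, along the path the bonds change in one stage, and along the path N6-N2 changes before N2-C5. At the transition state, N2-C5 is less advanced than N6-N2. In terms of progress, N6-N2 has covered 63% of the way to its product bond order at the transition state, and N2-C5 has covered 17% of the way to its product bond order. The two forming and breaking bonds have made 40% of their change in bond order on average. As for the position of the saddle point on the path, the blind forecast that the transition state would be central does not hold: the saddle point is early.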